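All right, let us take this one slowly and begin with what the drawing gives us. On the left of the board stands `N#Cc1cccc([C:8]#[N+:5][O-:1])c1`. A benzene ring carries a cyano group and, meta to it, the carbon C8. That carbon is joined by a triple bond to N5, and N5 carries O1, with a formal positive charge on N5 and a formal negative charge on O1. The aryl ring is therefore the one group on C8, and O1 has no group on it at all. Beside it we write `C[C:9]#[C:7]C(F)(F)F`, whose two reacting carbons are C9 and C7. C9 carries a methyl group, C7 carries a trifluoromethyl group, and each of them has just that one substituent beside the triple bond that joins them.

Now we put the labels on and write out the whole step: `N#Cc1cccc([C:8]#[N+:5][O-:1])c1.C[C:9]#[C:7]C(F)(F)F>>C[c:9]1[c:8](-c2cccc(C#N)c2)[n:5][o:1][c:7]1C(F)(F)F`. As drawn, from left to right, this step is a 1,3-dipolar cycloaddition of a nitrile oxide to an alkyne.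

Two bonds form, C8-C9 and O1-C7. Reading the right-hand side, O1 ends up on the carbon with the trifluoromethyl group, and C8 ends up on the carbon with the methyl group. The five atoms O1, N5, C8, C9 and C7 make up the new ring, and the cyano group on the benzene ring is drawn the same on both sides. C8-N5 and C9-C7 are both drawn as triple bonds on the left, and both stand in the ring on the right.

Two conventions go up on the board now. The level is B3LYP-D3(BJ)/def2-SVP in the gas phase, the energies are given in electronic energy and a barrier is counted from the complex of the two partners, unless something else is named. By bond order is meant the Wiberg bond order in the IAO basis, by charge the IAO charge.

We follow the path from the reactant end, with our eyes on the pairs C8 with C9 and O1 with C7. The point at 4% of the stretch of the path in which the bonds change has an electronic energy at B3LYP-D3(BJ)/def2-SVP in the gas phase of 16.9 kcal/mol above the complex of the two partners, with 2.55 Å for C8-C9 (bond order 0.07), 2.43 Å for O1-C7 (0.07).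

Where does the transition state lie? The transition state is reached at 27% of the stretch of the path in which the bonds change.

How high does it stand? The calculation gives a barrier of 21.2 kcal/mol at B3LYP-D3(BJ)/def2-SVP in the gas phase, in electronic energy, above the complex of the two partners. Beside it stands a barrier of 21.6 kcal/mol at ωB97M-V/def2-TZVP//B3LYP-D3(BJ)/def2-SVP in the gas phase, in electronic energy, above the complex of the two partners.

How far have the two forming bonds come at that point? At the transition state the two forming bonds stand, on average, at 20% of their change in bond order; under 40% counts as early and over 60% as late, so it is early; the per cent of the stretch measures something else, the place on the way. The path runs in one stage.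

We go back to the same pairs, C8 with C9 and O1 with C7, near the close of the stretch. The point at 98% of the stretch of the path in which the bonds change has an electronic energy at B3LYP-D3(BJ)/def2-SVP in the gas phase of 48.1 kcal/mol below the complex of the two partners, with 1.50 Å for C8-C9 (bond order 1.14), 1.47 Å for O1-C7 (1.03).

From the point at 98% of that stretch the energy has 21.2 kcal/mol yet to fall to the minimum at the product end of the path. The whole step carries a -69.3 kcal/mol reaction energy at B3LYP-D3(BJ)/def2-SVP in the gas phase, in electronic energy, between the minima at the two ends of the path.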